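How far does the barrier of this step differ from one level of theory to another? Start with the groups around the reacting atoms in `CC[C@]1(C)C[C@@H:7]2[C:1](=O)[O:3][C@H:5]1[CH:9]=[CH:2]2>>O=[C:1]=[O:3].CC[C@]1(C)C[CH:7]=[CH:2][CH:9]=[CH:5]1`. On the left, C5 carries the ring oxygen O3 and stands next to the ring carbon that bears a methyl and an ethyl group. C7 carries the carbonyl carbon C1 and stands next to a ring methylene group. The double bond between C2 and C9 bridges C7 and C5. Reading across to the right, C7-C1 and C5-O3 break, and C1 leaves with both its oxygens. O3-C1 rises to a double bond, C7-C2 and C9-C5 each rise to a double bond, and C2-C9 drops to a single bond. The carbon ring left behind has six members.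

The step drawn here, read from left to right, is a retro-Diels-Alder loss of carbon dioxide from the bicyclic adduct of a 2-pyrone and an alkene.

Your answer rests on one set of structures. The saddle point and the minima on both sides were optimised at B3LYP-D3(BJ)/def2-SVP in gas phase, and every other level here is a single point on those geometries. How high is the barrier at the level of the geometry? What does each other level give for the barrier and for the reaction energy, and how large is each shift?

Unless something else is named, an energy here is an electronic energy at B3LYP-D3(BJ)/def2-SVP in the gas phase, and a barrier is counted from the reactant at its lowest located minimum. The calculation gives a barrier of 32.3 kcal/mol at B3LYP-D3(BJ)/def2-SVP in the gas phase, in electronic energy, above the reactant at its lowest located minimum. Between the two sides it finds a reaction energy of -3.0 kcal/mol at B3LYP-D3(BJ)/def2-SVP in the gas phase, in electronic energy, between the separate, relaxed molecules of the two sides.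

Take the dispersion term away next, and the step comes to a barrier of 32.4 kcal/mol at B3LYP/def2-SVP//B3LYP-D3(BJ)/def2-SVP in the gas phase, in electronic energy, above the reactant at its lowest located minimum. The same single point has a reaction energy of -8.6 kcal/mol at B3LYP/def2-SVP//B3LYP-D3(BJ)/def2-SVP in the gas phase, in electronic energy, between the separate, relaxed molecules of the two sides. At B3LYP-D3(BJ)/def2-SVP, in electronic energy, the D3(BJ) dispersion term moves the barrier, counted from the reactant at its lowest located minimum, by 0.1 kcal/mol, which counts as about the same.

Now the basis set changes, on the same functional. This single point has a barrier of 31.5 kcal/mol at B3LYP/6-31G(d)//B3LYP-D3(BJ)/def2-SVP in the gas phase, in electronic energy, above the reactant at its lowest located minimum. For the whole step it carries a reaction energy of -7.0 kcal/mol at B3LYP/6-31G(d)//B3LYP-D3(BJ)/def2-SVP in the gas phase, in electronic energy, between the separate, relaxed molecules of the two sides. In electronic energy in the gas phase, the change from B3LYP-D3(BJ)/def2-SVP to B3LYP/6-31G(d)//B3LYP-D3(BJ)/def2-SVP moves the barrier, counted from the reactant at its lowest located minimum, by 0.8 kcal/mol, which counts as about the same.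

Two other functionals remain. The first of them brings a barrier of 39.4 kcal/mol at M06-2X/6-311+G(d,p)//B3LYP-D3(BJ)/def2-SVP in the gas phase, in electronic energy, above the reactant at its lowest located minimum. For the whole step it has a reaction energy of -1.8 kcal/mol at M06-2X/6-311+G(d,p)//B3LYP-D3(BJ)/def2-SVP in the gas phase, in electronic energy, between the separate, relaxed molecules of the two sides. In electronic energy in the gas phase, the change from B3LYP-D3(BJ)/def2-SVP to M06-2X/6-311+G(d,p)//B3LYP-D3(BJ)/def2-SVP raises the barrier, counted from the reactant at its lowest located minimum, by 7.1 kcal/mol.

The second brings a barrier of 39.7 kcal/mol at ωB97X-D/def2-SVP//B3LYP-D3(BJ)/def2-SVP in the gas phase, in electronic energy, above the reactant at its lowest located minimum. For the whole step it has a reaction energy of 0.4 kcal/mol at ωB97X-D/def2-SVP//B3LYP-D3(BJ)/def2-SVP in the gas phase, in electronic energy, between the separate, relaxed molecules of the two sides. In electronic energy in the gas phase, the change from B3LYP-D3(BJ)/def2-SVP to ωB97X-D/def2-SVP//B3LYP-D3(BJ)/def2-SVP raises the barrier, counted from the reactant at its lowest located minimum, by 7.4 kcal/mol.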